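What changes at each reacting atom in this step?

Let us read the groups on those atoms straight off the drawing: `C[C:1][O:9]C.C[SiH:4](C)C1CC1>>C[C@H:1]([O:9]C)[Si:4](C)(C)C1CC1`. As drawn, from left to right, this step is an insertion of a singlet carbene into the Si-H bond of a hydrosilane.

On the left side stand two molecules. The carbene is `C[C:1][O:9]C`, and its reacting atom is C1. A methyl group sits on C1. A methoxy group sits there as well, bound through O9. The hydrosilane is `C[SiH:4](C)C1CC1`, and its reacting atom is Si4. Beside H4, this silicon bears two methyl groups and a cyclopropyl group, whose ring holds three carbons. H4 is the one hydrogen on silicon in the hydrosilane.

On the right side stands a single molecule, `C[C@H:1]([O:9]C)[Si:4](C)(C)C1CC1`. Between the two sides, the Si4-H4 bond breaks. The former H4 is now on C1, and C1-H4 is a new bond. Silicon is joined to the carbene carbon through C1-Si4, the other new bond. C1 has two neighbours on the left side and four on the right. Si4 has four neighbours on each side: C1 takes the place of H4. The four groups on C1 are all different, methyl, methoxy, silyl and hydrogen, and the product is drawn with one defined configuration at C1.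

In this class two molecules become one; energies, geometries and harmonic frequencies alike come from B3LYP-D3(BJ)/def2-SVP, gas phase; each reaction energy is the difference between the separate, relaxed molecules of the two sides: what the product side has, less what the reactant side has; 298.15 K, every species an ideal gas at 1 atm. This step's reaction energy is -75.7 kcal/mol in electronic energy and -58.3 kcal/mol in free energy: a correction of +17.4 kcal/mol. By itself the entropy term is +12.8 kcal/mol: of two molecules' translation and rotation only one molecule's is left in the product; the rest of the correction, +4.6 kcal/mol, is zero-point energy and thermal enthalpy. Over 22,021 computed steps of every class in which two molecules become one (up to 28 non-hydrogen atoms), around a median of +18.1 kcal/mol, four in five of the corrections lie from +16.1 kcal/mol to +19.7 kcal/mol; a step of an unknown class can go by this: add 18.1 kcal/mol to its electronic reaction energy, give or take 2.0 kcal/mol. That count is mostly of cycloadditions, though, and a whole class of any kind can lie outside its margin, often at about 15 kcal/mol. +16.8 kcal/mol is the median correction of 39 counted steps of this one class; four in five of them lie from +15.1 kcal/mol to +18.3 kcal/mol; this step lies inside that range. The class's rule gives a further step's reaction energy in free energy as its electronic reaction energy plus 16.8 kcal/mol, give or take 1.7 kcal/mol (how far that range reaches from its median); neither margin says how accurate a reaction energy is at this level: each measures the spread of the correction. For this step the count of molecules alone leads to -57.6 kcal/mol, the calculation to -58.3 kcal/mol: a gap of 0.7 kcal/mol, inside the count's margin of 2.0 kcal/mol. With the class's median instead, -75.7 kcal/mol plus 16.8 kcal/mol makes -58.9 kcal/mol, 0.6 kcal/mol away from the computed -58.3 kcal/mol, inside the class's margin of 1.7 kcal/mol; on this step the class's rule is the closer of the two.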